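Start with the bonds to be made and broken in `CCC[CH2:1][CH2:3][S@+:4](C)[CH2-:5]>>C[S:4][CH3:5].CCC[CH:1]=[CH2:3]`: H1-C5 forms, while H1-C1 and C3-S4 break. As drawn, from left to right, this step is an alpha',beta elimination of a free sulfonium ylide over five centres, the ylide carbon taking the beta hydrogen, giving an alkene and a sulfide. On the left stands one molecule, `[CH2-:5][S@@+:4](C)[CH2:3][CH2:1]CCC`, a neutral ylide with a pentyl chain on sulfur. S4 carries the formal positive charge, and C5, the methylene end, carries the formal negative charge. Within the chain, C3 is the carbon bonded to S4, and C1 is its neighbour, bearing H1 and a propyl group. S4 is drawn as a stereocentre. On the right stand two molecules, and neither carries a formal charge. The first, `C[S:4][CH3:5]`, is dimethyl sulfide: C5 now holds the former H1 and has become a methyl group, and S4 is a neutral sulfide sulfur with no stereocentre left to draw. The second, `[CH2:3]=[CH:1]CCC`, is pentene with its double bond at the chain end, where C1-C3 rises to a double bond. Both reaction energies are differences between the separate, relaxed molecules of the two sides, product side less reactant side; energies, geometries and harmonic frequencies alike come from B3LYP-D3(BJ)/def2-SVP, gas phase; in this class one molecule becomes two. The correction of this step is -1.1 kcal/mol: its reaction energy is -30.8 kcal/mol in electronic energy and -31.9 kcal/mol with zero-point energy. The correction is a change in zero-point energy, the energy that every vibration keeps even at absolute zero: one molecule ends as two, so some vibrations have turned into free motion, and the product side holds less zero-point energy. Over 8,144 computed steps of every class in which one molecule becomes two (up to 24 non-hydrogen atoms), the corrections centre on a median of -3.8 kcal/mol, with four in five between -5.0 kcal/mol and -2.4 kcal/mol; a step of an unknown class can go by this: take 3.8 kcal/mol off its electronic reaction energy, give or take 1.4 kcal/mol. The 50 steps counted for this class have their median correction at -1.2 kcal/mol, and four in five of the corrections lie between -1.7 kcal/mol and -1.0 kcal/mol; the step told here stands inside that range. Knowing the class sharpens the estimate: take 1.2 kcal/mol off the electronic reaction energy of a further step to reach the one with zero-point energy, margin 0.5 kcal/mol, as far as that range reaches from the median; the two margins come from how far the corrections scatter; the error of the level itself is in neither. On this step, by the count of molecules alone, -30.8 kcal/mol less 3.8 kcal/mol gives -34.6 kcal/mol, 2.7 kcal/mol from the computed -31.9 kcal/mol: outside the count's margin of 1.4 kcal/mol. The class's rule on this step: -30.8 kcal/mol less 1.2 kcal/mol gives -32.0 kcal/mol, 0.1 kcal/mol from the computed -31.9 kcal/mol, inside the class's margin of 0.5 kcal/mol; here the class's rule comes nearer.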